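Study note on the step `C=[C:4]=[CH:3]/[CH:6]=[N:1]\N>>C=[C:4]1[N:1](N)[CH:6]=[CH:3]1`.

The forecaster thought of a four-electron electrocyclic ring closure straight away. It pictured the terminal nitrogen and the central allene carbon meeting.

Reading the drawing: N1 carries an amino group and is double-bonded to C6, while C4 is the central carbon of the allene and holds a methylene end. The new bond N1-C4 closes a four-membered ring of N1, C6, C3 and C4. C3-C4 drops to a single bond, C6-C3 rises to a double bond, and C6-N1 drops to a single bond. The methylene stays on C4 as an exocyclic double bond.

The forecaster reasoned that a closure onto a four-membered ring must twist both ends in a conrotatory sense. It expected the new sigma bond to grow from orbital lobes that start far apart, and it judged that to be an intrinsic cost of the step. The forecaster argued that the allene end should help relative to a plain diene. It reasoned that the orthogonal pi bond at C4 would already be oriented toward the approaching nitrogen. The amino group on N1 was thought to soften the pyramidalisation at nitrogen. The forecaster expected the reaction to come out close to thermoneutral or mildly uphill. It concluded that the barrier should lie below that of a parent diene closure and above anything catalytic. The forecaster expected N1-C4 to be caught at a mid-length in the saddle region. It inferred that this mid-length bond and the near-thermoneutral profile would put the transition state in the central region of the path.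

Now the calculation. What follows is electronic energy at ωB97M-V/def2-TZVP on geometries from B3LYP-D3(BJ)/def2-SVP in the gas phase wherever nothing else is named, with each barrier counted from the minimum at the reactant end of the path. The path runs in one stage.

The calculation puts the step at a 63.9 kcal/mol barrier in electronic energy above the minimum at the reactant end of the path at ωB97M-V/def2-TZVP//B3LYP-D3(BJ)/def2-SVP in the gas phase. The blind forecast of 33.0 kcal/mol for the barrier in electronic energy above the minimum at the reactant end of the path at ωB97M-V/def2-TZVP//B3LYP-D3(BJ)/def2-SVP in the gas phase came out 30.9 kcal/mol too low.

Next comes an 11.8 kcal/mol reaction energy in electronic energy between the minima at the two ends of the path at ωB97M-V/def2-TZVP//B3LYP-D3(BJ)/def2-SVP in the gas phase. At this level the reaction is further uphill than the forecaster expected.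

On to the geometry of the closing bond. The closed ring holds N1-C4 at 1.46 Å at the product end of the path. The optimised saddle structure has N1-C4 at 2.08 Å at the transition state. The forecast of 2.05 Å for N1-C4 came out 0.03 Å too short, which counts as a hit.

The bond orders are of Wiberg's kind, in the IAO basis and the charges are IAO charges, at B3LYP-D3(BJ)/def2-SVP. On C4 the calculation has a charge of 0.01 e on C4 at the reactant end of the path and a charge of 0.09 e on C4 at the transition state. On N1 it has a charge of -0.15 e on N1 at the reactant end of the path and a charge of -0.20 e on N1 at the transition state.

The closing bond carries an N1-C4 bond order of 0.51. The other three bonds in play carry a C3-C4 bond order of 1.40, a C6-C3 bond order of 1.48 and a C6-N1 bond order of 1.32. N1-C4 stands at 47% of its change in bond order. The blind forecast that the transition state would be central holds: the transition state is central.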